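`C[N:3]([C:2](C(F)F)=[O:5])[Si:4](C)(C)C`

Nitrogen N3 in `C[N:3]([C:2](C(F)F)=[O:5])[Si:4](C)(C)C` carries three groups: a methyl group, a trimethylsilyl group attached through Si4, and the carbonyl carbon C2. Besides N3, C2 is bonded to O5 by a double bond and to a difluoromethyl group, whose carbon holds two fluorine atoms and one hydrogen atom. The reaction as drawn is `C[N:3]([C:2](C(F)F)=[O:5])[Si:4](C)(C)C>>C/[N:3]=[C:2](\C(F)F)[O:5][Si:4](C)(C)C`. The step drawn here, read from left to right, is a 1,3-shift of a silyl group from nitrogen to oxygen. The reactant is a difluoroacetamide with silicon on its nitrogen, and the product `C/[N:3]=[C:2](/[O:5][Si:4](C)(C)C)C(F)F` is a silyl imidate, an isomer of it. Neither side has a formal charge on any atom. On the product side, Si4-O5 is the new bond, and O5 has C2 and Si4 as its neighbours. Si4-N3 is lost, and N3 in the product has only the methyl group and C2 as neighbours. N3-C2 rises to a double bond. C2-O5 drops to a single bond. The product is drawn with a defined geometry at the new double bond, with the methyl group and the difluoromethyl group on the same side. All energies are electronic energies in the gas phase; by reaction energy is meant the difference between the reactant and the product, each at its lowest located minimum; one set of geometries, optimised at B3LYP-D3(BJ)/def2-SVP, serves both levels. The reaction energy of this step is 2.1 kcal/mol at M06-2X/def2-TZVP, 2.7 kcal/mol at ωB97M-V/def2-TZVP: the reaction energy shifts by +0.6 kcal/mol. Over 198 counted steps of this class, the median shift is +0.9 kcal/mol, with eight of ten between +0.5 kcal/mol and +1.4 kcal/mol; this step is among those counted and lies inside that span. On a further step of the class, the class's rule gives that step's reaction energy at ωB97M-V/def2-TZVP as the one at M06-2X/def2-TZVP plus 0.9 kcal/mol, give or take 0.5 kcal/mol, as far as that span reaches from the median; it is the shift's spread that the margin measures: how near either level comes to the true value is another matter. Applied to this step, the rule turns 2.1 kcal/mol into 3.0 kcal/mol (plus 0.9 kcal/mol); the calculation at ωB97M-V/def2-TZVP has 2.7 kcal/mol; the two values lie 0.3 kcal/mol apart, inside the margin.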